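The frontier orbital energies of the two reactants open the analysis, and partner A is `[CH:8]#[N+:1][N-:7]c1ccccc1`, which bears N1, N7 and C8, and partner B is `[N:6]#[C:2]c1cc(F)cc(F)c1`, which bears C2 and N6. The levels of the nitrogen-bearing dipole side are the HOMO of partner A at -5.9 eV at B3LYP-D3(BJ)/def2-SVP and the LUMO of partner A at -1.5 eV at B3LYP-D3(BJ)/def2-SVP. Against these stand the HOMO of partner B at -7.7 eV at B3LYP-D3(BJ)/def2-SVP and the LUMO of partner B at -2.1 eV at B3LYP-D3(BJ)/def2-SVP. Which partner is placed to give electrons to the other? The gap from the HOMO of partner A to the LUMO of partner B at B3LYP-D3(BJ)/def2-SVP, 3.8 eV, is smaller than the gap from the HOMO of partner B to the LUMO of partner A at B3LYP-D3(BJ)/def2-SVP, 6.2 eV.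

The step as drawn is `c1ccc([N-:7][N+:1]#[CH:8])cc1.Fc1cc(F)cc([C:2]#[N:6])c1>>Fc1cc(F)cc(-[c:2]2[n:7](-c3ccccc3)[n:1][cH:8][n:6]2)c1`. The step drawn here, read from left to right, is a 1,3-dipolar cycloaddition of a nitrile imine to a cyano group.

The drawn structures show what has to happen. In partner A, N7 carries the phenyl ring and a formal negative charge, N1 carries a formal positive charge and stands between N7 and C8, and C8 bears a hydrogen atom. In partner B, C2 and N6 make up the cyano group, and C2 is attached to a benzene ring with two fluorine atoms. Two bonds have to form, C8-N6 and N7-C2, so a five-membered ring closes through C2, N7, N1, C8 and N6. The phenyl ring stays on N7, the fluorinated ring stays on C2, and the hydrogen atom stays on C8. The open questions follow from this drawing. Do both new bonds arise in a single passage, or does an intermediate lie between them? Which of them changes earlier? Where between the two ends does the saddle point lie, how high is it, and where does the step end?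

The optimised saddle point, with a single imaginary frequency of 361i cm-1, joins the reacting atoms in a ring of five atoms. Its forming bonds stand at 2.06 Å for C8-N6 and 2.39 Å for N7-C2 at the transition state. At the other end of the path lie C8-N6 measuring 1.36 Å at the product end of the path and N7-C2 measuring 1.37 Å.

How far have the bonds travelled by this point? Here, charges are IAO charges and bond orders are Wiberg bond orders in the IAO basis, at B3LYP-D3(BJ)/def2-SVP. The two new bonds show C8-N6 with a bond order of 0.31 at the transition state and N7-C2 with a bond order of 0.16. The bonds of the old skeleton stand at N1-N7 with a bond order of 1.36, C8-N1 with a bond order of 2.13 and N6-C2 with a bond order of 2.59. C8-N6 has covered 24% of the way to its product bond order, and N7-C2 has covered 13% of the way to its product bond order. The two forming bonds have made 18% of their change in bond order on average, and the saddle point is early. Along the path the bonds change in one stage, and along the path C8-N6 changes before N7-C2. The saddle point has a synchronicity of 0.72 at the transition state.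

Does charge cross between the partners on the way up? Partner A has given up 0.03 e of charge at the transition state, and partner B has taken up 0.03 e of charge at the transition state.

That leaves the energies. The setting, unless another is named: electronic energy, ωB97M-V/def2-TZVP//B3LYP-D3(BJ)/def2-SVP, the gas phase, with a barrier measured from the separated molecules. The calculation gives a barrier of 7.2 kcal/mol at ωB97M-V/def2-TZVP//B3LYP-D3(BJ)/def2-SVP in the gas phase, in electronic energy, above the separated molecules. For the whole step, the calculation finds a reaction energy of -83.6 kcal/mol at ωB97M-V/def2-TZVP//B3LYP-D3(BJ)/def2-SVP in the gas phase, in electronic energy, between the separate, relaxed molecules of the two sides.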